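A: Look at `CC(C)C[n:3]1[n:5][c:7](-c2ccccc2)[o:6][c:8]1=O`. N3 carries an isobutyl group, C7 carries a phenyl group, and C8 carries an exocyclic carbonyl oxygen.

B: And the two remaining ring atoms?

A: N5 lies between N3 and C7 and bears no substituent, and O6 links C7 to C8. These five atoms, N3, N5, C7, O6 and C8, form a five-membered ring.

B: Where does the reaction take that ring?

A: The whole reaction as drawn is `CC(C)C[n:3]1[n:5][c:7](-c2ccccc2)[o:6][c:8]1=O>>CC(C)C[N-:3][N+:5]#[C:7]c1ccccc1.O=[C:8]=[O:6]`.

B: Which atoms end up in which product?

A: C8 and O6 leave with the carbonyl oxygen as `O=C=O`. N3, N5 and C7 stay in the nitrile imine `CC(C)C[N-:3][N+:5]#[C:7]c1ccccc1`, with the isobutyl group on N3 and the phenyl group on C7.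

B: So which ring bonds have to go?

A: The two that tie those fragments to each other: C7-O6 and N3-C8 break. No bond forms between atoms that were unbonded in the reactant.

B: Does any ring remain?

A: Only the phenyl ring. The five-membered ring opens at two places, so it is gone.

B: What do the bonds that remain look like in the products as drawn?

A: C8-O6 rises to a double bond. C7-N5 is drawn as a triple bond in the nitrile imine, where N3 bears a negative formal charge and N5 a positive one.

B: How high is the barrier to this double cleavage, then?

A: Energies are electronic, at B3LYP-D3(BJ)/def2-SVP; the barrier is counted from the minimum at the reactant end of the path; each number in a solvent rests on single points at the gas-phase geometries and is set against the gas phase; 0.5 kcal/mol or less counts as about the same.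

A: The calculation finds a barrier of 54.0 kcal/mol in the gas phase.

B: This is the one saddle point at which C7-O6 and N3-C8 break.

A: With the conductor-like model, acetonitrile lowers the barrier by 4.1 kcal/mol; toluene lowers it by 2.1 kcal/mol.

A: With SMD, acetonitrile lowers the barrier by 3.3 kcal/mol; toluene lowers it by 1.6 kcal/mol.

B: Between the conductor-like model and SMD the barrier differs most for acetonitrile: by 0.8 kcal/mol, SMD's being the higher.

A: Charges are IAO charges.

B: The labelled atoms are N3, the ring nitrogen with the isobutyl group; N5, the ring nitrogen beside it; C7, the ring carbon with the phenyl group; O6, the ring oxygen; and C8, the carbonyl carbon; at them C7-O6 and N3-C8 break, C8-O6 rises to a double bond, and C7-N5 rises to the triple bond of the product.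

A: At the transition state the labelled atoms bear about as much charge, signs aside, as at the reactant end of the path.

A: Take 100 steps computed alike whose labelled atoms bear about as much charge, signs aside, at the transition state: acetonitrile in the conductor-like model lowers the barrier in 46 of them, leaves it about the same in 36 and raises it in 18; this step is among the 46 with the lower barrier; in SMD acetonitrile lowers this step's barrier.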